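Which bonds have to be made and broken in `CC[n:1]1[n:3][c:4](-c2ccc(F)cc2)[o:2][c:8]1=O>>CC[N-:1][N+:3]#[C:4]c1ccc(F)cc1.O=[C:8]=[O:2]`?

Two bonds have to break, C4-O2 and N1-C8, and the right side joins no atoms that stand apart on the left. The step drawn here, read from left to right, is a loss of carbon dioxide from a 1,3,4-oxadiazol-2(3H)-one to a nitrile imine.

Start with the reactant, `CC[n:1]1[n:3][c:4](-c2ccc(F)cc2)[o:2][c:8]1=O`. Its five-membered ring runs N1, N3, C4, O2, C8 and back to N1. N1 carries the ethyl group. C4 carries a phenyl ring with a fluorine para to the point of attachment, and its neighbours in the ring are N3 and O2. C8 is a carbonyl carbon, flanked in the ring by N1 and O2.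

Cutting the ring at those two places leaves two fragments. One holds C8, O2 and the carbonyl oxygen: this is `O=[C:8]=[O:2]`, and in it C8-O2 rises to a double bond. The other holds N1, N3 and C4 with their substituents: this is `CC[N-:1][N+:3]#[C:4]c1ccc(F)cc1`. In it N1 bears a formal negative charge, N3 bears a formal positive charge, and C4-N3 is drawn as a triple bond. N1 and C4, which each lose a ring partner, are the two ends of that three-atom chain, with N3 in the middle.

The level is B3LYP-D3(BJ)/def2-SVP throughout, and the kind of energy is electronic; no structure was relaxed in a solvent model: each such model acts on the gas-phase geometries as they are; a barrier is counted from the reactant at its lowest located minimum. In the gas phase this step's barrier is 54.6 kcal/mol; in a conductor-like polarizable continuum model of acetonitrile it is 50.0 kcal/mol: a change of -4.6 kcal/mol. Taking the 111 counted steps of the class together, the shifts centre on a median of -4.0 kcal/mol, with eight of ten inside -5.4 kcal/mol to -2.7 kcal/mol; this step belongs to those counted and lies within that span. As for a further step of this class, take 4.0 kcal/mol off its barrier in the gas phase to estimate the one in the conductor-like model of acetonitrile, the margin being 1.4 kcal/mol, the span's greatest distance from the median; that margin is on the change of medium alone. This step's barrier by the rule is 54.6 kcal/mol less 4.0 kcal/mol, which is 50.6 kcal/mol; the barrier computed in the conductor-like model of acetonitrile is 50.0 kcal/mol; the two lie 0.6 kcal/mol apart, inside the margin; with nothing taken off the gap would be 4.6 kcal/mol.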